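A: Look at the reactant, `CCOC=O`, from two of its carbons. With the formyl end labelled, `CCO[CH:5]=[O:7]`, C5 carries H5 and the doubly bonded O7, and its third neighbour is the ethoxy oxygen. With the ethyl end labelled, `O=C[O:2][CH2:1][CH3:6]`, C1 carries O2, H1, a further hydrogen and the methyl carbon C6.

B: Which bonds change at each carbon?

A: Channel 1 is `CCO[CH:5]=[O:7]>>CC[O+]=[C-:5][OH:7]`. O7-H5 forms and C5-H5 breaks. C5-O7 drops to a single bond, and the bond from C5 to the ethoxy oxygen rises to a double bond as drawn. The product is one molecule, `CC[O+]=[C-:5][OH:7]`. In it C5 bears the ethoxy oxygen and the new hydroxy group, and the ethyl group stands on both sides as drawn.

B: And the other channel?

A: Channel 2 is `O=C[O:2][CH2:1][CH3:6]>>O=C[O+:2]=[CH-:1].[CH4:6]`. C6-H1 forms, while C1-H1 and C6-C1 break. C1-O2 rises to a double bond. The product side holds `[CH-:1]=[O+:2]C=O` and `[CH4:6]`, optimised together in one structure. In the product C1 carries O2 and one hydrogen, and the methyl carbon C6 with H1 makes up the methane. The formyl group on O2 stands on both sides as drawn.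

B: In both a hydrogen changes partner, and channel 2 in addition loses a carbon-carbon bond. What shape do the reacting atoms take at the saddle point?

A: In channel 1 the reacting atoms form a ring of three atoms. In channel 2 three of the four named atoms form a ring, and a changing bond lies outside it.

B: What would one expect from the structures alone, before any number?

A: The forecaster reasoned that both products would be carbenes stabilised by a neighbouring oxygen lone pair. It argued that the carbene of channel 1 would have two oxygens donating into its empty orbital and that the saddle point would feel the same donation. The forecaster thought that channel 2 would demand more, with a carbon-carbon and a carbon-hydrogen bond cleaved at one carbon and far more charge separation. It reasoned that this carbene would have one oxygen, whose lone pair would be drawn away by the carbonyl group. The forecaster expected that channel 1 would have the lower barrier, and it guessed a size for the gap between the two. Energies are given in electronic energy at ωB97X-D3/def2-TZVP in the gas phase, unless something else is named, and a barrier is counted from the reactant as the data set optimised it. The energies at ωB97X-D3/def2-TZVP are those of the data set of Grambow, Pattanaik and Green; the set checked for each saddle point that the motion of the imaginary mode fits the bonds that change and reports no path followed down from any of them; bond orders, charges and any energy named at B3LYP-D3(BJ)/def2-SVP are ours, on the data set's geometries. The blind forecast that channel 1 would have the lower barrier holds: the barrier in electronic energy at ωB97X-D3/def2-TZVP in the gas phase (above the reactant as the data set optimised it) on channel 2, 97.3 kcal/mol, is higher than that on channel 1, 80.2 kcal/mol. Now the size of the gap: the blind forecast of 20.0 kcal/mol for the gap by which channel 1 would lie below the other, both barriers taken in electronic energy at ωB97X-D3/def2-TZVP in the gas phase (above the reactant as the data set optimised it), came out 2.9 kcal/mol too large.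

B: What do the saddle points look like? Start with channel 1.

A: The two bonds to H5 come out at 1.21 Å for O7-H5 and 1.24 Å for C5-H5 at the transition state of channel 1.

B: How do you gauge how far those bonds have changed?

A: By bond order is meant the Wiberg bond order in the IAO basis, at B3LYP-D3(BJ)/def2-SVP on the data set's geometries. On average the two forming and breaking bonds stand at 37% of their change in bond order at the transition state of channel 1.

B: And channel 2?

A: C6-H1 at the transition state of channel 2, 1.26 Å, and C1-H1, 1.28 Å, are about the same; the carbon-carbon bond appears as C6-C1 measuring 2.19 Å at the transition state of channel 2. On average the three forming and breaking bonds stand at 48% of their change in bond order.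

B: How far apart are the two barriers?

A: The barrier in electronic energy at ωB97X-D3/def2-TZVP in the gas phase (above the reactant as the data set optimised it) of channel 2 lies 17.1 kcal/mol above that of channel 1. No winner is named among these channels: the data set holds further channels from this reactant that are not told here.

B: And the two sides of each reaction?

A: The reaction energy in electronic energy at ωB97X-D3/def2-TZVP in the gas phase (between the two sides as the data set optimised them) on channel 2, 86.0 kcal/mol, is higher than that on channel 1, 44.8 kcal/mol.

B: Then the transition states themselves: how do they compare?

A: The transition state of channel 1 is early, while the transition state of channel 2 is central. The synchronicity at the transition state of channel 2, 0.98, is larger than that at the transition state of channel 1, 0.90.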